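At the reactant end two molecules lie side by side with every bond still as drawn. One is `[NH2+]=[C-:7][N:8]=[O:3]`, in which the carbon C7 carries a formal negative charge, sits next to a positively charged nitrogen, and is bonded to N8, which in turn is doubly bonded to O3. The other is `N[CH:5]=O`, a carbonyl carbon C5 that bears an amino group, an oxygen and the hydrogen H5.

What must happen to reach `N/[C:7](=[N:8]/[OH:3])[C:5](N)=O`? In the product C5 is attached to C7, so C5-C7 forms. H5 now sits on oxygen, so O3-H5 forms and C5-H5 breaks. The atoms C5, H5, O3, N8 and C7 are then linked in a closed loop while the change is going on, a ring of five atoms.

Three questions are open. Where do the atoms stand at the start of the stretch in which the bonds change? Where on that stretch does the transition state lie? And how high is the barrier?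

Two conventions are needed for what comes next. For the energies, unless something else is named, an energy here is an electronic energy at B3LYP-D3(BJ)/def2-SVP in the gas phase, and a barrier is counted from the complex of the two partners. For the bonds, by bond order is meant the Wiberg bond order in the IAO basis.

Look now at the two contacts that will become bonds, carbon to carbon and oxygen to hydrogen, and at the bond that still holds H5 on its carbon. The calculation finds that 1% into the stretch of the path in which the bonds change, the electronic energy at B3LYP-D3(BJ)/def2-SVP in the gas phase stands at 16.3 kcal/mol above the complex of the two partners; C5-C7 is 2.48 Å long (bond order 0.05), O3-H5 is 1.87 Å long (0.05), C5-H5 is 1.11 Å long (0.85).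

Does the route from there pass through any resting place? According to the calculation, the path has a single stage.

Where on this stretch is the top? In the calculation, the transition state comes at 48% of the stretch of the path in which the bonds change. By the measure of bond change, judged by how far the bond changes have come, the transition state is early.

How is the hydrogen shared between its old and its new partner at the top? In the calculation, O3-H5 and C5-H5 are about equally far along at the transition state.

The next thing to look at is H5 in the middle of the stretch, between C5 and O3, and the gap between C5 and C7 beside it. The calculation finds that 50% into the stretch of the path in which the bonds change, the electronic energy at B3LYP-D3(BJ)/def2-SVP in the gas phase stands at 34.5 kcal/mol above the complex of the two partners; C5-C7 is 2.05 Å long (bond order 0.36), O3-H5 is 1.29 Å long (0.40), C5-H5 is 1.36 Å long (0.48).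

At which place does each of the three bonds reach the midpoint of its own change? For the hydrogen's two bonds the calculation gives that O3-H5 is half changed at 51% of the stretch of the path in which the bonds change and that C5-H5 is half changed at 51% of that stretch. For the bond between the carbons, C5-C7 is half changed at 56% of that stretch.

There remains the height of the climb. For the path itself the calculation gives a barrier of 34.6 kcal/mol in electronic energy above the complex of the two partners at B3LYP-D3(BJ)/def2-SVP in the gas phase. On the same geometries the second calculation gives a barrier of 35.0 kcal/mol in electronic energy above the complex of the two partners at ωB97M-V/def2-TZVP//B3LYP-D3(BJ)/def2-SVP in the gas phase.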